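What could be seen beforehand was the drawn reaction and its list of changing bonds; no number of the calculation was in view. The reaction is `O=[C:2]1[CH:5]=[CH:1][C@@:4]1(F)c1ccco1>>O=[C:2]=[CH:5]/[CH:1]=[C:4](\F)c1ccco1`. The reactant holds a four-membered ring. Its atoms run C2, C5, C1 and C4, with the carbonyl oxygen on C2 and both the fluorine and the furan ring on C4. C2-C4 breaks, C2-C5 and C1-C4 each rise to a double bond, and C5-C1 drops to a single bond. The step drawn here, read from left to right, is an electrocyclic ring opening of a cyclobutenone to a vinylketene.

The forecaster reasoned that the two ring ends would turn in the same sense. It inferred from the drawn product that the fluorine would turn inward and the furan ring outward. The forecaster argued that an inward fluorine, with its lone pairs, should raise the barrier. It expected the furan ring and the carbonyl group to offset part of that cost. The forecaster concluded that these influences would roughly cancel, and it guessed a barrier on that footing. The forecaster expected C2-C4 to be stretched at the transition state, while the system would stay cyclic in character. It reasoned that the product ketene should not be greatly stabilised, and it concluded that the transition state should be central.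

In the calculation, the path has a single stage, and the transition state on it has a single imaginary frequency of 686i cm-1. Energies come next. Unless something else is named, an energy here is an electronic energy at M06-2X/def2-TZVP on geometries from B3LYP-D3(BJ)/def2-SVP in the gas phase, and a barrier is counted from the minimum at the reactant end of the path. The climb from the four-membered ring to the transition state comes out as a barrier of 30.7 kcal/mol in electronic energy above the minimum at the reactant end of the path at M06-2X/def2-TZVP//B3LYP-D3(BJ)/def2-SVP in the gas phase. The blind forecast of 32.0 kcal/mol for the barrier in electronic energy above the minimum at the reactant end of the path at M06-2X/def2-TZVP//B3LYP-D3(BJ)/def2-SVP in the gas phase came out 1.3 kcal/mol too high, which counts as a hit. Across the whole step the calculation gives a reaction energy of -12.3 kcal/mol in electronic energy between the minima at the two ends of the path at M06-2X/def2-TZVP//B3LYP-D3(BJ)/def2-SVP in the gas phase.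

The geometry of the breaking bond is the next question. The optimised structures show C2-C4 measuring 1.59 Å at the reactant end of the path and C2-C4 measuring 2.13 Å at the transition state. The forecast of 2.10 Å for C2-C4 came out 0.03 Å too short, which counts as a hit.

Electronic structure remains, and with it the question of how far each bond has come along the path. Here by bond order is meant the Wiberg bond order in the IAO basis, by charge the IAO charge, at B3LYP-D3(BJ)/def2-SVP. At the carbonyl end of the breaking bond the calculation has C2 with a charge of 0.36 e at the reactant end of the path and C2 with a charge of 0.39 e at the transition state. At the end that bears the fluorine and the furan ring stand C4 with a charge of 0.25 e at the reactant end of the path and C4 with a charge of 0.19 e at the transition state. The breaking bond itself has a C2-C4 bond order of 0.37, and C2-C4 stands at 61% of its change in bond order. The three remaining bonds of the ring stand at a C2-C5 bond order of 1.31, a C1-C4 bond order of 1.23 and a C5-C1 bond order of 1.47. The blind forecast that the transition state would be central does not hold: this is a late transition state.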